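Student: Which bonds change in this step, and how high is its barrier in two kinds of calculation?

Tutor: Start with the drawing, `C=[C:1]([C:8](C)=O)/[CH:2]=[N:7]/N>>C=[C:1]1[N:7](N)[CH:2]1[C:8](C)=O`, and with what sits at the reacting atoms. A carbon-carbon bond forms, a carbon-nitrogen bond forms, a carbon-carbon bond breaks and a carbon-nitrogen double bond becomes a single bond: this step and the other members of its class, steps that start from one molecule, taken from a public data set and computed anew, share this pattern of bonds. Of a structure only the changing bonds, and which of them have an atom in common, decide on membership; 10 non-hydrogen atoms is the largest member's size.

C1 carries a terminal methylene group through a carbon-carbon double bond, and it has two further neighbours, C8 and C2. C8 is the carbonyl carbon of an acetyl group, bearing a methyl group and the carbonyl oxygen. C2 bears one hydrogen and is doubly bonded to N7, and N7 carries an amino group. The reactant is an open chain with no ring, a ketone whose carbon C8 stands on C1.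

In the step the acetyl group leaves C1 for C2: the C8-C1 bond breaks and the C8-C2 bond forms. The C1-N7 bond forms as well, and C2-N7 drops to a single bond. At the saddle point the reacting atoms C1, C2, C8 and N7 form a ring of four atoms.

The product holds a new ring of three atoms, C1, C2 and N7, with the methylene group on C1, the acetyl group on C2 and the amino group on N7.

Counted from the minimum at the reactant end of the path: electronic energies, gas phase, geometries from B3LYP-D3(BJ)/def2-SVP throughout. This step's barrier reads 95.1 kcal/mol at B3LYP-D3(BJ)/def2-SVP and 96.8 kcal/mol at ωB97M-V/def2-TZVP, a move by +1.7 kcal/mol. The 101 steps of its class computed alike show -0.3 kcal/mol in the median for that change, eight of ten between -3.8 kcal/mol and +4.2 kcal/mol: this step lies inside that span. A small median move, -0.3 kcal/mol: the allowance is what to mind; the barrier at ωB97M-V/def2-TZVP of a next step computed alike is estimated by its barrier at B3LYP-D3(BJ)/def2-SVP with the class's median added, give or take 4.5 kcal/mol: eight of ten or more of the counted steps lay inside. For this step the sum of 95.1 kcal/mol and the median is 94.8 kcal/mol; the barrier at ωB97M-V/def2-TZVP is 96.8 kcal/mol, 2.0 kcal/mol away, within the allowance; without the median the distance is 1.7 kcal/mol; for this one step adding the median widens the miss. The 101 steps counted include this step.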